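`O=C1CC[N+:4](=[CH2:8])[N-:2]1.C[CH:6]=[CH2:1]>>C[C@@H:6]1[N:2]2C(=O)CC[N:4]2[CH2:8][CH2:1]1`

`O=C1CC[N+:4](=[CH2:8])[N-:2]1.N#CC[CH:6]=[CH2:1]>>N#CC[C@@H:6]1[N:2]2C(=O)CC[N:4]2[CH2:8][CH2:1]1`

Taken from left to right as drawn, each of the two reactions is a 1,3-dipolar cycloaddition of an azomethine imine to an alkene.

Single change: the methyl member has a methyl group on C6, the cyanomethyl member a cyanomethyl group on C6. Left-hand side, both members: the same azomethine imine, a five-membered ring holding a carbonyl group, with a formal negative charge on N2 beside that carbonyl carbon and a formal positive charge on N4, which carries the exocyclic methylene C8 through a double bond. Beside it stands the alkene, its terminal carbon C1 double-bonded to C6. Right-hand side: one bicyclic molecule, formally neutral at both nitrogens, two five-membered rings fused along N2 and N4. The new ring runs N2, N4, C8, C1, C6 and back to N2. Bonds the right-hand side has and the left-hand side lacks: C8-C1 and N2-C6. C8-N4 drops to a single bond, and C1-C6 drops to a single bond. Note to self on the group: it sits directly on C6 on both sides, an atom whose bonds change. On the left, C6 is the substituted alkene carbon; on the right, C6 is a ring carbon bound to N2 and C1. In the cyanomethyl member, the group's methylene carbon is the atom on C6, and the cyano group stands one atom out from there.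

Only the level changes; the reaction energies stay electronic and in the gas phase; a difference of 1.0 kcal/mol or less is too close to call; above that, the lower reaction energy is the more negative or less positive one; both reaction energies are defined alike: the difference between the separate, relaxed molecules of the two sides, with the left-hand side subtracted; the four numbers rest on the structures optimised at B3LYP-D3(BJ)/def2-SVP.

At B3LYP-D3(BJ)/def2-SVP the reaction energy of the methyl member is -44.6 kcal/mol and that of the cyanomethyl member -46.9 kcal/mol: a difference of 2.3 kcal/mol, and the cyanomethyl member lies lower.

At B3LYP-D3(BJ)/def2-TZVP, -36.1 kcal/mol is computed as the reaction energy of the methyl member, -37.9 kcal/mol as that of the cyanomethyl member; the difference comes to 1.8 kcal/mol, and the lower value belongs to the cyanomethyl member.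

The cyanomethyl member's reaction energy less the methyl member's equals the energy of an exchange on paper, in which the cyanomethyl member's reaction runs forwards and the methyl member's backwards.

From B3LYP-D3(BJ)/def2-SVP to B3LYP-D3(BJ)/def2-TZVP, +8.5 kcal/mol is the shift of the methyl member's reaction energy and +9.0 kcal/mol that of the cyanomethyl member's; with its sign, the difference is -2.3 kcal/mol before and -1.8 kcal/mol after the change, 0.5 kcal/mol apart.

In this class, where 288 pairs of 303 reactions are counted, 0.5 kcal/mol is the median size of a difference's change, 8.8 kcal/mol that of a reaction energy's shift; in eight pairs out of ten the change is 1.1 kcal/mol or less; a lower member is named at B3LYP-D3(BJ)/def2-SVP in 200 pairs; at B3LYP-D3(BJ)/def2-TZVP that member stays lower in 179, gives way in none, and the call is too close in 21; this pair is one of the pairs counted for the class.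

If a further pair from the class is to be judged, the difference at B3LYP-D3(BJ)/def2-SVP is kept as the estimate at B3LYP-D3(BJ)/def2-TZVP, with 1.1 kcal/mol either way covering eight cases out of ten; of the 200 ranked pairs the ranking survives in 179; for a single reaction energy the median shift is 8.8 kcal/mol: at least twice a difference's 0.5 kcal/mol; the 1.1 kcal/mol reflects how the differences scatter, not how accurate either level is.

For this pair the rule is off by 0.5 kcal/mol, a miss within the 1.1 kcal/mol that covers eight pairs in ten; the ranking is the same both times: the cyanomethyl member lies lower at B3LYP-D3(BJ)/def2-SVP and at B3LYP-D3(BJ)/def2-TZVP.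

How often such an estimate holds was counted on some computed cases of the class; for further cases it may hold less often.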